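How far does the barrier of this step move between two kinds of calculation, and what should I allow for on a next step of its kind?

Let us begin at the atoms that react and the groups on them, in the reaction as drawn: `C[Se@:3](=[O:7])[CH2:1][CH:8]1CCCC1>>C[Se:3][OH:7].C1CC[C:8](=[CH2:1])C1`. The step drawn here, read from left to right, is a selenoxide syn elimination.

The reactant, `C[Se@:3](=[O:7])[CH2:1][CH:8]1CCCC1`, has the selenium atom Se3 at its centre. Se3 carries three groups: a methyl group, the oxygen O7 by a double bond, and the methylene carbon C1 by a single bond. C1 is joined on its other side to C8. C8 is a member of a saturated ring of five carbons, and beyond that ring and C1 it bears one hydrogen, H8. The four other ring carbons are plain methylene groups, and none of them has a bond that changes. The methyl group on Se3 stays in place as well.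

Now count the changes between the named atoms. One bond forms: H8-O7. Two bonds break: H8-C8 and C1-Se3. Two further bonds change order: C8-C1 rises to a double bond, and Se3-O7 drops to a single bond. At the saddle point the reacting atoms Se3, O7, H8, C8 and C1 form a ring of five atoms.

Two molecules come out of the step. `C[Se:3][OH:7]` is new in the hydroxyl group on Se3, which keeps its methyl group; `[CH2:1]=[C:8]1CCCC1` keeps the ring of five carbons and is new in the double bond from C8 to the methylene end C1.

Both barriers are electronic energies in the gas phase, counted from the reactant at its lowest located minimum, on geometries from B3LYP-D3(BJ)/def2-SVP. The barrier of this step: 26.2 kcal/mol at M06-2X/def2-TZVP; 26.6 kcal/mol at ωB97M-V/def2-TZVP; the move, +0.4 kcal/mol. Over 57 steps of the class, computed alike, that change has a median of +0.8 kcal/mol; its middle eight tenths run from +0.4 kcal/mol to +1.1 kcal/mol: this step lies at the lower edge of that span. A next step of this class computed alike: its barrier at M06-2X/def2-TZVP plus the class's median, give or take 0.4 kcal/mol, is what to expect at ωB97M-V/def2-TZVP: it held in eight of ten or more of these steps. For this step too the sum came within the allowance: 27.0 kcal/mol, 0.4 kcal/mol from its barrier at ωB97M-V/def2-TZVP; with nothing added the two barriers lie 0.4 kcal/mol apart; this step is one of the 57 steps counted.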